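`[CuH:1]<-1(<-[C]2N(C)C(=C(C)N2C)C)<-[CH2:2]=[CH:4]1Cn1c2ncnc(SCc3ccccc3)c2cn1`

On copper Cu1 I find a carbon ligand, the hydrogen H1 and the alkene C2-C4. Here is the step, a copper hydride holding its alkene: `[CuH:1]<-1(<-[C]2N(C)C(=C(C)N2C)C)<-[CH2:2]=[CH:4]1Cn1c2ncnc(SCc3ccccc3)c2cn1>>[Cu:1](<-[C]1N(C(=C(C)N1C)C)C)[CH2:2][CH2:4]Cn1c2c(c(SCc3ccccc3)ncn2)cn1`. An arrow shows a ligand atom that lends electrons to the metal, and neighbouring carbons with arrows are held side-on as one unit. In the starting complex Cu1 carries a tetramethyl imidazolylidene carbene. Its ring is five-membered, and the metal sits on the carbon between the ring nitrogens. Now the alkene. C2 is a methylene at the chain end. C4 carries a side chain that ends in a fused pair of nitrogen rings, one five-membered and one six-membered, with a benzylsulfanyl group on the six-membered ring.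

What do I call this event? What happens here is the shift of a hydride from copper to the inner carbon of a bound alkene. Which atoms change partners? As drawn, C4-H1 forms, and Cu1-H1 and Cu1-C4 break. Now I note where my figures come from. A neural network potential named OrbMol v2 yielded both geometries and energies; the potential was trained to reproduce ωB97M-V/def2-TZVPD, and geometries and energies carry a correction from a small network, which learned at that level from related steps but from none that leave copper on the end carbon. Before I read them, I ask what the drawing leaves open. Which way round does the addition run? The drawing set the direction of addition, the calculation did not choose it, and the direction that puts Cu1 on C4 is not covered here. Does the hydride have another target in this molecule? Whether the hydride would take another group of the molecule first was not examined. What spin state does the complex hold? All three points were calculated with paired spins, as a singlet.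

Now I walk through the shape. What happens to the hydride on its way across? Before the step Cu1-H1 is 1.58 Å, at the transition state 1.64 Å. What does the metal do with C4? Before the step Cu1-C4 is 2.04 Å, at the transition state 2.03 Å. What becomes of the alkene link? Before the step C4-C2 is 1.38 Å, at the transition state 1.44 Å. What does the new bond look like at the top? C4-H1 is 1.62 Å at the saddle. For the third point I return to the drawing. After the step it has Cu1 on C2 by a single bond, the carbene stays on the metal, and C2-C4 is a single bond. Bond lengths at the end are not given, as too few were checked.

Last come the energies. Counting starts at the starting minimum, with gas-phase electronic energy. I write down a 10.4 kcal/mol barrier for the climb to the saddle point. The path began from a single starting conformer. Counted from the start, the final form is 28.9 kcal/mol lower. What do I keep in mind for a moving hydrogen? The electronic energies include no zero-point energy, while a hydrogen moves in this step.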